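In `C[C:4]#[N+:9][CH2-:3].C/[CH:8]=[CH:2]\OC(F)(F)F>>C[C:4]1=[N:9][CH2:3][C@H:2](OC(F)(F)F)[C@@H:8]1C`, a methyl group sits on C4, and C4 is triply bonded to N9, which carries the formal positive charge. N9 is also bonded to C3, a methylene end with the formal negative charge. The left-hand molecule is thus a chain of three heavy atoms, C4, N9 and C3, with a methyl group at the C4 end. The right-hand molecule is an alkene. Its double bond joins C8 and C2, and each of these two carbons holds one hydrogen. C8 carries a methyl group. C2 carries an oxygen, and this oxygen bears a trifluoromethyl group. C3 and C4 are the two ends of the chain, and C2 and C8 are the two ends of the double bond. In the product, C4 is bonded to C8 and C3 to C2. Two bonds form, C4-C8 and C3-C2, while C8-C2 drops to a single bond and C4-N9 drops from a triple to a double bond. The product is a five-membered ring of four carbons and one nitrogen. Its methyl groups stand on C4 and C8, the oxygen on C2, and C2 and C8 are stereocentres as drawn. As drawn, from left to right, this step is a 1,3-dipolar cycloaddition of a nitrile ylide to an alkene. Unless something else is named, barriers are counted from the complex of the two partners and given in electronic energy, in the gas phase, at B3LYP-D3(BJ)/def2-SVP. By bond order is meant the Wiberg bond order in the IAO basis. Along the path the pairs to watch are C4 with C8 and C3 with C2: the point at 25% of the stretch of the path in which the bonds change has an electronic energy at B3LYP-D3(BJ)/def2-SVP in the gas phase of 8.0 kcal/mol above the complex of the two partners, with 2.53 Å for C4-C8 (bond order 0.13), 2.67 Å for C3-C2 (0.12). Where does the transition state lie? The transition state lies at 39% of the stretch of the path in which the bonds change. How far have the bond changes come at that point? Judged by how far the bond changes have come at the transition state, 24% on average (under 40% early, over 60% late), the transition state is early; the per cent of the stretch says where it lies on the way, which is another measure. Which of the two new bonds has come further there? C4-C8 and C3-C2 are about equally far along at the transition state. How high is that point? The calculation gives a barrier of 9.4 kcal/mol at B3LYP-D3(BJ)/def2-SVP in the gas phase, in electronic energy, above the complex of the two partners. Beside it stands a barrier of 10.9 kcal/mol at ωB97M-V/def2-TZVP//B3LYP-D3(BJ)/def2-SVP in the gas phase, in electronic energy, above the complex of the two partners. Do the two new bonds change together or one after the other? Along the path C3-C2 and C4-C8 change together. C4-C8 reaches half of its change at 56% of the stretch of the path in which the bonds change, and C3-C2 reaches half of its change at 56% of that stretch. The path runs in one stage. The bonds to look at again are C4-C8 and C3-C2: the point at 49% of the stretch of the path in which the bonds change has an electronic energy at B3LYP-D3(BJ)/def2-SVP in the gas phase of 7.9 kcal/mol above the complex of the two partners, with 2.28 Å for C4-C8 (bond order 0.37), 2.35 Å for C3-C2 (0.37). The path goes on beyond the point at 49% of that stretch: the energy there is still 75.3 kcal/mol above the minimum at the product end of the path. The step has a reaction energy of -67.4 kcal/mol at B3LYP-D3(BJ)/def2-SVP in the gas phase, in electronic energy, between the minima at the two ends of the path. With the geometries unchanged, a better level, ωB97M-V/def2-TZVP, gives this step a reaction energy of -75.5 kcal/mol.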